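`Fc1c(F)c(F)c([N:1]=[N+:8]=[N-:2])c(F)c1F.O=C1OC[CH:9]=[CH:7]1`

Ring first. The reacting atoms form a ring of five: N1, N8, N2, C7 and C9. The reaction as drawn: `Fc1c(F)c(F)c([N:1]=[N+:8]=[N-:2])c(F)c1F.O=C1OC[CH:9]=[CH:7]1>>O=C1OC[C@H:9]2[N:1](c3c(F)c(F)c(F)c(F)c3F)[N:8]=[N:2][C@@H:7]12`. The step drawn here, read from left to right, is a 1,3-dipolar cycloaddition of an azide to an alkene.

Reading the left side, `[N-:2]=[N+:8]=[N:1]c1c(F)c(F)c(F)c(F)c1F` holds a chain of three nitrogens, with N1 bonded to the benzene ring, N8 in the middle carrying the formal plus charge, and N2 at the open end carrying the formal minus charge. Every other carbon of that benzene ring holds a fluorine. The second molecule, `O=C1[CH:7]=[CH:9]CO1`, is a cyclic ester with a ring of five atoms as drawn. In it C7 is bonded to the carbonyl carbon, C9 is bonded to the methylene carbon, and C9-C7 is the double bond, with one hydrogen on each of the two carbons.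

On the right side N1 is bonded to C9 and N2 is bonded to C7, so a new ring closes, and it shares C9-C7 with the old one. Two bonds form: N1-C9 and N2-C7. As drawn, N1-N8 drops to a single bond, and C9-C7 drops to a single bond as well. The carbonyl group, the ring oxygen and the five fluorines are drawn alike on both sides. The drawing leaves the timing of these changes open, and the height of the climb too.

What follows is electronic energy at B3LYP-D3(BJ)/def2-SVP in the gas phase, with each barrier counted from the complex of the two partners, wherever nothing else is named. The bond orders are of Wiberg's kind, in the IAO basis.

Watch two pairs of atoms: N1 with C9, and N2 with C7. 2% into the stretch of the path in which the bonds change, the electronic energy at B3LYP-D3(BJ)/def2-SVP in the gas phase stands at 13.7 kcal/mol above the complex of the two partners; N1-C9 is 2.49 Å long (bond order 0.06), N2-C7 is 2.65 Å long (0.04).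

Where does the transition state lie? The transition state lies at 48% of the stretch of the path in which the bonds change. How far have the bond changes come there? Judged by how far the bond changes have come at the transition state, 38% on average (under 40% early, over 60% late), the transition state is early; the per cent of the stretch says where it lies on the way, which is another measure. And how do N1-C9 and N2-C7 compare at that point? At the transition state, N1-C9 and N2-C7 are about equally far along.

The climb comes out as a 24.3 kcal/mol barrier above the complex of the two partners, in electronic energy at B3LYP-D3(BJ)/def2-SVP in the gas phase. Beside it stands a 27.2 kcal/mol barrier above the complex of the two partners, in electronic energy at ωB97M-V/def2-TZVP//B3LYP-D3(BJ)/def2-SVP in the gas phase.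

Do N1-C9 and N2-C7 change together or one after the other? Along the path N2-C7 and N1-C9 change together. Along the path the bonds change in one stage. Bond by bond, N1-C9 reaches half of its change at 57% of the stretch of the path in which the bonds change, and N2-C7 reaches half of its change at 57% of that stretch.

Now the same two pairs once more, N1 on C9 and N2 on C7. 76% into the stretch of the path in which the bonds change, the electronic energy at B3LYP-D3(BJ)/def2-SVP in the gas phase stands at 13.9 kcal/mol above the complex of the two partners; N1-C9 is 1.78 Å long (bond order 0.71), N2-C7 is 1.82 Å long (0.72). At 76% of that stretch the path is not yet at its end: the energy there lies 23.1 kcal/mol above the minimum at the product end of the path. The step comes with a reaction energy of -9.2 kcal/mol between the minima at the two ends of the path, in electronic energy at B3LYP-D3(BJ)/def2-SVP in the gas phase.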